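`COC[C:8]1=[CH:5][CH2:2][N:9]=[N:4][C@H:3]1c1ccccc1`

The bonds that have to break are C2-N9 and C3-N4, in `COC[C:8]1=[CH:5][CH2:2][N:9]=[N:4][C@H:3]1c1ccccc1>>COC/[C:8]([CH:5]=[CH2:2])=[CH:3]\c1ccccc1.[N:9]#[N:4]`. As drawn, from left to right, this step is a retro-Diels-Alder loss of dinitrogen from a 3,6-dihydropyridazine to a diene. The starting molecule is a six-membered ring of four carbons and two nitrogens, read round as C3, C8, C5, C2, N9, N4. N4 and N9 are joined by a double bond, with C3 attached to N4 and C2 attached to N9. C2 is a ring methylene with two hydrogens. C3 carries one hydrogen and a phenyl ring, and it is the stereocentre of the molecule. The carbon-carbon double bond of the ring is C5-C8: C5 bears one hydrogen, and C8 bears a methoxymethyl group. The other changes of the step lie in bonds that already exist. N4-N9 becomes the triple bond of a free dinitrogen molecule. C5-C8 drops to a single bond. C2-C5 rises to a double bond, and C2 becomes the methylene end of the open chain. C8-C3 rises to a double bond, and C3 becomes an alkene carbon with one hydrogen. The product is an open-chain diene in which C8 holds three carbon neighbours: C5, C3 and the carbon of the methoxymethyl group. Across C8-C3, the phenyl ring and the methoxymethyl group are drawn cis. Every barrier is taken from the reactant at its lowest located minimum; the barriers told here are electronic energies, all at B3LYP-D3(BJ)/def2-SVP; every structure stays as optimised in the gas phase; a solvent model changes the energy alone. From the gas phase to a conductor-like polarizable continuum model of acetonitrile this step's barrier goes from 7.7 kcal/mol to 8.3 kcal/mol; that makes a shift of +0.6 kcal/mol. Taking the 345 counted steps of the class together, the barrier shifts by a median of +1.9 kcal/mol, in eight of ten steps by +0.8 kcal/mol to +2.3 kcal/mol; this step belongs to those counted and lies below that span. With a further step of the class in view, the estimate of the barrier in the conductor-like model of acetonitrile is the value in the gas phase plus 1.9 kcal/mol, the margin being 1.1 kcal/mol, the farthest that the span runs from its median; what the margin covers is the shift's spread among the counted steps, not a model's error; the margin of this class is larger than half of its median shift (1.1 kcal/mol against 1.9 kcal/mol): in eight of ten counted steps the barrier shifts the same way, by +0.8 kcal/mol at one end and +2.3 kcal/mol at the other. Worked through for this step, 7.7 kcal/mol plus 1.9 kcal/mol equals 9.6 kcal/mol; the barrier computed in the conductor-like model of acetonitrile is 8.3 kcal/mol, so that 1.3 kcal/mol lies between the two, outside the margin; had nothing been added, only 0.6 kcal/mol would lie between the two: this step is served better without the rule.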